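Two groups stand out at the reacting atoms of `CC(C)(C)[CH:9]=[N+:4]=[N-:3].CS[CH:7]=[CH2:8]>>CS[C@@H:7]1[N:3]=[N:4][C@H:9](C(C)(C)C)[CH2:8]1`: a tert-butyl group on C9 and a methylthio group, attached through sulfur, on C7.

The step drawn here, read from left to right, is a 1,3-dipolar cycloaddition of a diazo compound to an alkene.

The diazo compound `CC(C)(C)[CH:9]=[N+:4]=[N-:3]` has a chain of three atoms, C9, N4 and N3, and C9 carries one hydrogen besides its tert-butyl group. N4 bears the formal positive charge and N3 the formal negative charge. The alkene `[CH2:8]=[CH:7]SC` has a double bond between C7 and C8; C7 holds the methylthio group and one hydrogen, and C8 is a methylene end. On the product side stands one molecule, `CS[C@H:7]1[CH2:8][C@@H:9](C(C)(C)C)[N:4]=[N:3]1`, a five-membered ring with two neighbouring nitrogens joined by a double bond. C9-C8 forms and N3-C7 forms, and these are the two new bonds. C9-N4 drops to a single bond and C8-C7 drops to a single bond. The formal charges on N4 and N3 are gone in the product. The ring carbon C7 has N3, C8, sulfur and hydrogen around it, C9 has N4, C8, the tert-butyl carbon and hydrogen, and each of the two is drawn with a defined configuration. C8 stands between them as the ring's methylene.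

The energies are electronic, in the gas phase; only the level of the energy changes: the geometries are those of B3LYP-D3(BJ)/def2-SVP; a reaction energy is the difference between the separate, relaxed molecules of the two sides. At B3LYP-D3(BJ)/def2-SVP this step's reaction energy is -37.1 kcal/mol; at B3LYP-D3(BJ)/def2-TZVP it is -31.8 kcal/mol: the reaction energy shifts by +5.3 kcal/mol. Among the 719 steps counted for this class, shifts run from +3.8 kcal/mol to +6.3 kcal/mol in eight cases of ten, with a median of +4.7 kcal/mol; this step, one of those counted, lies inside that span. For a further step in this class, its reaction energy at B3LYP-D3(BJ)/def2-SVP plus 4.7 kcal/mol stands for the one at B3LYP-D3(BJ)/def2-TZVP, usually to within 1.6 kcal/mol, as far as that span reaches from the median; such a margin covers the move from one level to the other and says nothing of the error left at the second. On this step: -37.1 kcal/mol plus 4.7 kcal/mol gives -32.4 kcal/mol, against -31.8 kcal/mol at B3LYP-D3(BJ)/def2-TZVP; the difference, 0.6 kcal/mol, is inside the margin.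

How often such an estimate holds was counted on some computed cases of the class; for further cases it may hold less often.

For steps of this kind the more reliable ωB97M-V/def2-TZVP puts the reaction energy about 11 kcal/mol lower than B3LYP-D3(BJ)/def2-TZVP does, which would make it about -43 kcal/mol for this step.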